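As drawn, `c1c(ccc(/C=C/C(=O)N2CCN(CC2)c2ccc(C(=O)N(c3c(cc(F)c[c:5]3)N)C[CH:8]=[CH2:9])cc2)c1)C>>C(N1C[CH:8][CH2:9][c:5]2cc(cc(N)c12)F)(=O)c1ccc(cc1)N1CCN(C(/C=C/c2ccc(C)cc2)=O)CC1` places the radical carbon C5 on the aryl ring, next to the ring carbon that bears the amide nitrogen. The amino group sits on the other side of that ring carbon. The amide nitrogen also carries the allyl group, in which C8 is double-bonded to the terminal carbon C9. This is a six-membered ring closure by an aryl radical onto an allyl group. C9-C5 forms and C9-C8 turns into a single bond, so the radical centre of the product is C8.

From the structures, an aryl radical should be very reactive, and a strong carbon-carbon sigma bond gained at the expense of a pi bond should make the step strongly exothermic. The transition state would then be early, with the forming bond expected to be long. The forecaster reasoned that the short and stiff tether would add some cost in reaching the alkene terminus. The forecaster judged that the barrier would lie somewhat above that of a simple intermolecular addition.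

The allyl double bond in the optimised structures shows a C9-C8 separation of 1.32 Å at the path's reactant end and C9-C8 at 1.35 Å in the transition structure. The forming bond has C9-C5 at 2.32 Å at the saddle. The guess of 2.32 Å for C9-C5 is exactly the calculated value. The two bonds in the new ring appear as C9-C5 at 1.51 Å at the path's product end and C9-C8 at 1.49 Å at the product end of the path.

Values are gas-phase electronic energy, measured from the reactant-side minimum. The neural network potential OrbMol v2 yielded both geometries and energies. This step has a 5.6 kcal/mol barrier. The blind forecast of 8.0 kcal/mol for the barrier lies 2.4 kcal/mol over the calculated value. For the energy of the whole step, the calculation gives a reaction energy that comes to -37.8 kcal/mol from one end of the path to the other. One initial conformer underlies the barrier. The potential stands in for ωB97M-V with def2-TZVPD.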